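`COC(OC)[C:3]1=[CH:2][CH:4]=[CH:6][C@@H:1]1[B:5](C)C>>COC(OC)[C:3]1=[CH:1][C@@H:6]([B:5](C)C)[CH:4]=[CH:2]1`

`C[B:5](C)[C@H:1]1[CH:6]=[CH:4][CH:2]=[C:3]1Br>>C[B:5](C)[C@@H:6]1[CH:1]=[C:3](Br)[CH:2]=[CH:4]1`

As drawn, from left to right, either reaction is a [1,5]-sigmatropic shift of a boryl group around a cyclopentadiene ring.

Same in both, with the same atom labels: a five-membered carbon ring with two double bonds and a dimethylboryl group on its one saturated carbon. Going round the ring: C1, C3, C2, C4, C6, back to C1. In the reactants C1 is the saturated carbon, holding boron B5 and one hydrogen, and the double bonds are C2-C3 and C6-C4. For both members, B5-C6 forms and B5-C1 breaks. In the ring, C1-C3 rises to a double bond, C4-C2 rises to a double bond, C6-C4 drops to a single bond and C2-C3 drops to a single bond.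

The one change is the group on C3: the dimethoxymethyl member carries a dimethoxymethyl group there, a carbon with two methoxy groups and one hydrogen, and the bromo member carries a bromine atom. C3 gains no bond to boron and loses none. It is bonded directly to C1, so the group sits next to the carbon that loses boron.

Each product is an isomer of its reactant, again a cyclopentadiene: C6 is the saturated carbon, holding B5 and one hydrogen, and the group is still on C3.

The level B3LYP-D3(BJ)/def2-SVP and the gas phase hold for every barrier here; which barrier is the lower is said only for gaps over 1.0 kcal/mol; for either member a barrier is the height above the reactant at its lowest located minimum; each structure is optimised at B3LYP-D3(BJ)/def2-SVP, and the harmonic frequencies are computed on it at the same level; for the free energies every molecule counts as an ideal gas at 1 atm and 298.15 K.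

In electronic energy the calculation gives 6.3 kcal/mol for the dimethoxymethyl member and 4.7 kcal/mol for the bromo member, a gap of 1.6 kcal/mol with the bromo member as the lower.

In free energy the barrier is 6.2 kcal/mol for the dimethoxymethyl member and 5.5 kcal/mol for the bromo member; the gap, 0.7 kcal/mol, is too close to call.

With the change of the kind of energy the dimethoxymethyl member's barrier moves by -0.1 kcal/mol and the bromo member's by +0.8 kcal/mol; the gap between the two, counted as the bromo member's barrier less the dimethoxymethyl member's, changes from -1.6 kcal/mol to -0.7 kcal/mol, by 0.9 kcal/mol.

For the 71 pairs counted in this class, which 53 reactions make up, a barrier's move has a median size of 0.6 kcal/mol, a gap's move one of 0.3 kcal/mol, and eight of ten gaps move by no more than 0.7 kcal/mol; counted over the 45 pairs whose gap is called in electronic energy: the same order in free energy in 36, the other order in none, too close to call in 9; the count holds this pair too.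

For a further pair of this class, what the gap is in electronic energy serves as the estimate in free energy, and 0.7 kcal/mol is what eight of ten keep within; against a gap's 0.3 kcal/mol, a barrier's own median move is 0.6 kcal/mol: twice as much or more; how true the harmonic treatment is lies outside these numbers.

Here the gap moves by 0.9 kcal/mol and so lies beyond the 0.7 kcal/mol that eight of ten keep; and the order that is called in electronic energy cannot be called in free energy.

How often such an estimate holds was counted on some computed cases of the class; for further cases it may hold less often.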